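`CC[C@@:8]1(C2CC2)[CH2:4][C:5](=O)[O:7]1`

Notes to self on this pair. Both reactants are drawn with a four-membered ring that holds one oxygen and a carbonyl group. C8 is the quaternary ring carbon: it is bonded to O7 and to the methylene C4, and it carries an ethyl group plus the one group that varies. C5 is the carbonyl carbon, joined to C4 and O7. In the first member the varied group is cyclopropyl, `CC[C@@]1(C2CC2)CC(=O)O1`; in the second it is 4-nitrophenyl, `CC[C@@]1(c2ccc([N+](=O)[O-])cc2)CC(=O)O1`. The step, written for the cyclopropyl member, is `CC[C@@:8]1(C2CC2)[CH2:4][C:5](=O)[O:7]1>>CC[C:8](C1CC1)=[CH2:4].O=[C:5]=[O:7]`. C4-C5 breaks and C8-O7 breaks. C4-C8 rises to a double bond, and O7-C5 rises to a double bond. What leaves is carbon dioxide, built from C5 and O7, and the alkene keeps C8 and C4. The varied group therefore stands directly on a reacting atom, and the ethyl group stands there in both members.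

What does swapping that group do to the barrier? The forecaster reasoned that C8-O7 would run ahead of C4-C5 and put positive charge on C8. It reasoned that the group on C8 would matter chiefly through how well it could carry that charge. It expected the cyclopropyl group to be a strong donor, with its bent ring bonds spreading the charge. The forecaster thought the nitro group would pull density out of the aryl ring and make it a poor partner for a developing cation. The ethyl group and the methylene at C4 should cancel between the members. The forecaster expected the cyclopropyl member to have the lower barrier, and it guessed a size for the gap.

Barriers are counted from the reactant at its lowest located minimum; unless something else is named they are given in electronic energy, in the gas phase, at ωB97M-V/def2-TZVP//B3LYP-D3(BJ)/def2-SVP. The blind forecast that the cyclopropyl member would have the lower barrier holds: the barrier in electronic energy above the reactant at its lowest located minimum at ωB97M-V/def2-TZVP//B3LYP-D3(BJ)/def2-SVP in the gas phase for the cyclopropyl member, 35.6 kcal/mol, is lower than that for the 4-nitrophenyl member, 41.0 kcal/mol. On the size of the gap, the blind forecast of 3.0 kcal/mol for the gap by which the cyclopropyl member would lie below the other, both barriers taken in electronic energy above the reactant at its lowest located minimum at ωB97M-V/def2-TZVP//B3LYP-D3(BJ)/def2-SVP in the gas phase, came out 2.4 kcal/mol too small. Set member against member, the barrier in electronic energy above the reactant at its lowest located minimum at ωB97M-V/def2-TZVP//B3LYP-D3(BJ)/def2-SVP in the gas phase of the 4-nitrophenyl member lies 5.4 kcal/mol above that of the cyclopropyl member.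

Now the two transition states. Bond orders are Wiberg bond orders in the IAO basis, at B3LYP-D3(BJ)/def2-SVP. The varied group stands on C8. The bond to ask about next is C8-O7, then C4-C5. At the transition state of the cyclopropyl member, C4-C5 is less advanced than C8-O7, and at the transition state of the 4-nitrophenyl member, C4-C5 is less advanced than C8-O7. Holding the two saddle points side by side, bond by bond, the two members are about the same in the C4-C5 distance, the C8-O7 distance, the share of its change in bond order that C4-C5 has made and the share of its change in bond order that C8-O7 has made, all at the transition state. As for the place on the path, the transition state is central in both members.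

The step ends at the alkene and carbon dioxide, and there the reaction energy in electronic energy between the separate, relaxed molecules of the two sides at ωB97M-V/def2-TZVP//B3LYP-D3(BJ)/def2-SVP in the gas phase for the 4-nitrophenyl member, -6.9 kcal/mol, is lower than that for the cyclopropyl member, -3.9 kcal/mol. One more look at the barriers, now with the geometry's own functional: the barrier in electronic energy above the reactant at its lowest located minimum at B3LYP-D3(BJ)/def2-SVP in the gas phase for the cyclopropyl member, 31.4 kcal/mol, is lower than that for the 4-nitrophenyl member, 34.3 kcal/mol.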